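`CO[C:6]1=[CH:9][C:4](=O)[C@H:8]1CC#N`

Each reactant as drawn is a four-membered ring made of C4, C9, C6 and C8. C4 carries the carbonyl oxygen, C6 carries a methoxy group, and C9 and C8 each carry a hydrogen. C8 also carries the one group that differs between the two members: a cyanomethyl group in `COC1=CC(=O)[C@H]1CC#N` and a trifluoromethyl group in `COC1=CC(=O)[C@H]1C(F)(F)F`. The cyanomethyl member reacts as `CO[C:6]1=[CH:9][C:4](=O)[C@H:8]1CC#N>>CO/[C:6]([CH:9]=[C:4]=O)=[CH:8]\CC#N`, and the trifluoromethyl member reacts as `CO[C:6]1=[CH:9][C:4](=O)[C@H:8]1C(F)(F)F>>CO/[C:6]([CH:9]=[C:4]=O)=[CH:8]\C(F)(F)F`. In both, C4-C8 breaks and the ring opens. C4 becomes the central carbon of a ketene, C4-C9 rises to a double bond, C6-C8 rises to a double bond, and C9-C6 drops to a single bond. The varied group therefore stands on one of the two atoms of the bond that breaks.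

What does a group in this position do to the barrier of the opening? The forecaster pictured the methoxy group on C6 pushing electron density along the developing diene. It reasoned that C8 would become the electron-rich end of that system. The forecaster argued that a group on C8 able to pull density away should stabilize the transition state. It judged the trifluoromethyl group to be the stronger acceptor. The cyano function one carbon removed was thought to act only weakly through the methylene. The forecaster expected the trifluoromethyl member to have the lower barrier and expected a definite gap between the two.

For the energies, unless something else is named, an energy here is an electronic energy at ωB97M-V/def2-TZVP on geometries from B3LYP-D3(BJ)/def2-SVP in the gas phase, and a barrier is counted from the reactant at its lowest located minimum. On the direction of the effect, the blind forecast that the trifluoromethyl member would have the lower barrier holds: the barrier in electronic energy above the reactant at its lowest located minimum at ωB97M-V/def2-TZVP//B3LYP-D3(BJ)/def2-SVP in the gas phase for the trifluoromethyl member, 24.7 kcal/mol, is lower than that for the cyanomethyl member, 26.7 kcal/mol. Set side by side, the barrier in electronic energy above the reactant at its lowest located minimum at ωB97M-V/def2-TZVP//B3LYP-D3(BJ)/def2-SVP in the gas phase of the trifluoromethyl member lies 2.0 kcal/mol below that of the cyanomethyl member. The blind forecast of 2.0 kcal/mol for the gap by which the trifluoromethyl member would lie below the other, both barriers taken in electronic energy above the reactant at its lowest located minimum at ωB97M-V/def2-TZVP//B3LYP-D3(BJ)/def2-SVP in the gas phase, came out exactly right, which counts as a hit.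

How far along the path does each member stand at its transition state? From here on, by bond order is meant the Wiberg bond order in the IAO basis, by charge the IAO charge, at B3LYP-D3(BJ)/def2-SVP. The transition state of the cyanomethyl member is central, while the transition state of the trifluoromethyl member is late. The charges come next, starting from the atom that bears the varied group: at C8, the charge on C8 at the transition state of the cyanomethyl member, -0.26 e, is more positive than that at the transition state of the trifluoromethyl member, -0.35 e. The other end of the breaking bond is C4, where the cyanomethyl member carries 0.41 e on C4 at the transition state of the cyanomethyl member and the trifluoromethyl member carries 0.43 e on C4 at the transition state of the trifluoromethyl member.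

The step ends at the open ketene, and for that end point the reaction energy in electronic energy between the separate, relaxed molecules of the two sides at ωB97M-V/def2-TZVP//B3LYP-D3(BJ)/def2-SVP in the gas phase for the cyanomethyl member, 7.0 kcal/mol, and that for the trifluoromethyl member, 7.7 kcal/mol, are about the same. Read at the level of the geometries, the barrier in electronic energy above the reactant at its lowest located minimum at B3LYP-D3(BJ)/def2-SVP in the gas phase for the trifluoromethyl member, 22.2 kcal/mol, is lower than that for the cyanomethyl member, 23.3 kcal/mol.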